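On the left of `c1ccc(C/[N:5]=[CH:4]/[CH:8]=[CH:1]\[O:3][SiH3:7])cc1>>c1ccc(C[N:5]([SiH3:7])/[CH:4]=[CH:8]\[CH:1]=[O:3])cc1`, a silyl group, Si7 with its three hydrogens, sits on O3, and a benzyl group, a methylene carbon bearing a six-membered phenyl ring, sits on N5. The step drawn here, read from left to right, is a 1,5-shift of a silyl group from oxygen to nitrogen. The reactant `[SiH3:7][O:3]/[CH:1]=[CH:8]\[CH:4]=[N:5]\Cc1ccccc1` is an imine and a silyl enol ether in one molecule: N5 is doubly bonded to C4, C8 is doubly bonded to C1, a single bond joins C4 to C8, and another joins C1 to O3. O3 and N5 stand at the two ends of this open chain of five atoms, and each of C1, C8 and C4 bears one hydrogen. The product `[O:3]=[CH:1]/[CH:8]=[CH:4]\[N:5]([SiH3:7])Cc1ccccc1` is an enamine and an aldehyde in one molecule. In it N5 has three single bonds, to the benzyl carbon, to C4 and to Si7, and O3 is a carbonyl oxygen with no substituent. The new bond is N5-Si7, and O3-Si7 is lost. C4-C8 rises to a double bond, as does C1-O3. N5-C4 drops to a single bond, as does C8-C1. Neither side carries a formal charge. By reaction energy is meant the difference between the reactant and the product, each at its lowest located minimum; the comparison is of electronic energies in the gas phase; both levels are run on one set of geometries, from B3LYP-D3(BJ)/def2-SVP. The reaction energy of this step is 0.2 kcal/mol at M06-2X/def2-TZVP, -1.0 kcal/mol at ωB97M-V/def2-TZVP: a shift of -1.2 kcal/mol; the reaction energy's sign turns between the two levels. Within the class, over 66 counted steps, the same change of level shifts the reaction energy by -1.4 kcal/mol in the median, by -2.1 kcal/mol to -0.7 kcal/mol in eight of ten; this step is among those counted and lies inside that span. For a further step in this class, its reaction energy at M06-2X/def2-TZVP less 1.4 kcal/mol stands for the one at ωB97M-V/def2-TZVP, give or take 0.7 kcal/mol, as far as that span reaches from the median; that margin is on the change of level alone. Worked on this step, 0.2 kcal/mol less 1.4 kcal/mol makes -1.2 kcal/mol, against -1.0 kcal/mol at ωB97M-V/def2-TZVP; the two values lie 0.2 kcal/mol apart, inside the margin.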